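The forecaster thought of a linear dipole adding across a carbon-carbon double bond on seeing `FC(F)[C:3]#[N+:8][S-:9].C[C:1](C)=[CH:4]c1ccoc1>>C[C:1]1(C)[S:9][N:8]=[C:3](C(F)F)[C@H:4]1c1ccoc1`. As drawn, from left to right, this step is a 1,3-dipolar cycloaddition of a nitrile sulfide to an alkene. Partner A is `FC(F)[C:3]#[N+:8][S-:9]`, which bears C3, N8 and S9, and partner B is `C[C:1](C)=[CH:4]c1ccoc1`, which bears C1 and C4.

In partner A, C3 is triply bonded to N8, N8 is bonded to S9, and C3 also carries the difluoromethyl group. N8 has a formal positive charge and S9 a formal negative one. In partner B, C1 carries two methyl groups, and C4 carries a hydrogen and the furyl ring. C3-C4 forms and S9-C1 forms, C4-C1 drops to a single bond, and C3-N8 drops from a triple to a double bond. The product `CC1(C)SN=C(C(F)F)[C@H]1c1ccoc1` holds a five-membered ring.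

The forecaster reasoned that the difluoromethyl group would pull electron density out of the dipole and lower its accepting orbital. It reasoned that the alkene should be electron-rich, with two methyl groups on C1 and the furyl ring on C4. The forecaster concluded that donation from the alkene into the dipole should dominate, with C3 as the better accepting end. The forecaster expected C3-C4 to lead. It expected S9-C1 to lag well behind, with sulfur a soft and large end and C1 the more substituted carbon. It assumed long sulfur-carbon bonds as well. The forecaster pictured C1 still largely open at the transition state, waiting for sulfur. It judged the nitrile sulfide to be a reactive and poorly stabilised dipole, and it expected the polar match with the alkene to bring the barrier down. Substitution on the alkene was thought to add some cost. The forecaster reasoned that two new sigma bonds would make the step strongly exothermic, and it concluded that the transition state should be reached early.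

What the calculation locates is a saddle point with a single imaginary frequency of 343i cm-1. Along the path the bonds change in one stage.

Start with the carbon end of the new ring. The optimised structure has a C3-C4 distance of 2.19 Å at the transition state. The forecast of 2.22 Å for C3-C4 came out 0.03 Å too long, which counts as a hit. At the sulfur end the same saddle point has an S9-C1 distance of 2.85 Å. The forecast of 2.60 Å for S9-C1 came out 0.25 Å too short. The closed ring has a C3-C4 distance of 1.52 Å at the product end of the path and an S9-C1 distance of 1.88 Å.

How far have the bonds come at the saddle point? Charges are IAO charges and bond orders are Wiberg bond orders in the IAO basis, at B3LYP-D3(BJ)/def2-SVP. The two new bonds show C3-C4 with a bond order of 0.30 at the transition state and S9-C1 with a bond order of 0.23. Among the old bonds the structure has C3-N8 with a bond order of 2.16 and C4-C1 with a bond order of 1.51. C3-C4 stands at 31% of its change in bond order, and S9-C1 stands at 25% of its change in bond order. On average the two forming bonds stand at 28% of their change in bond order. The blind forecast that the transition state would be early holds: this is an early transition state.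

How is the motion over the saddle point shared out? C3-C4 makes up 72% of the stretching of the two forming bonds in the imaginary mode, and S9-C1 makes up 28% of the stretching of the two forming bonds in the imaginary mode. Which frontier pair of the two partners stands closer in energy? The gap from the HOMO of partner A to the LUMO of partner B at B3LYP-D3(BJ)/def2-SVP, 6.2 eV, is larger than the gap from the HOMO of partner B to the LUMO of partner A at B3LYP-D3(BJ)/def2-SVP, 4.3 eV. Charge passes between the partners: partner B has given up 0.07 e of charge at the transition state, and partner A has taken up 0.07 e of charge at the transition state.

Energy enters next, and its account needs a fixed footing. Energies are given in electronic energy at ωB97M-V/def2-TZVP//B3LYP-D3(BJ)/def2-SVP in the gas phase, unless something else is named, and a barrier is counted from the complex of the two partners. What does bending each partner into its saddle-point shape cost? The electronic distortion energy of partner B at B3LYP-D3(BJ)/def2-SVP in the gas phase, 8.0 kcal/mol, is smaller than that of partner A, 15.5 kcal/mol. Once distorted, the partners meet with an electronic interaction energy of -21.3 kcal/mol between the two distorted partners at the transition state at B3LYP-D3(BJ)/def2-SVP in the gas phase. The 15.5 kcal/mol of electronic energy to distort partner A, the 8.0 kcal/mol of electronic energy to distort partner B and the electronic interaction energy of -21.3 kcal/mol between them add up to the barrier of 2.2 kcal/mol in electronic energy above the separated molecules at B3LYP-D3(BJ)/def2-SVP in the gas phase. Beside that figure stands a barrier of 13.3 kcal/mol in electronic energy above the complex of the two partners at B3LYP-D3(BJ)/def2-SVP in the gas phase. One caution: in a basis of this size each partner borrows the other's basis functions once the two are close, which lowers the complex and the transition state by a few kcal/mol against the separated molecules (basis-set superposition). Two continuum media appear in the calculation as well. Going from the gas phase to the SMD (solvation model based on density) continuum model of toluene at B3LYP-D3(BJ)/def2-SVP, in electronic energy, raises the barrier, counted from the separated molecules, by 2.9 kcal/mol, and going from the gas phase to the SMD (solvation model based on density) continuum model of acetonitrile at B3LYP-D3(BJ)/def2-SVP, in electronic energy, raises the barrier, counted from the separated molecules, by 3.6 kcal/mol.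

The whole step comes with a reaction energy in electronic energy between the minima at the two ends of the path at ωB97M-V/def2-TZVP//B3LYP-D3(BJ)/def2-SVP in the gas phase that comes to -48.1 kcal/mol. Last comes the climb from the complex itself. The calculation arrives at a barrier of 16.8 kcal/mol in electronic energy above the complex of the two partners at ωB97M-V/def2-TZVP//B3LYP-D3(BJ)/def2-SVP in the gas phase. The blind forecast of 15.5 kcal/mol for the barrier in electronic energy above the complex of the two partners at ωB97M-V/def2-TZVP//B3LYP-D3(BJ)/def2-SVP in the gas phase came out 1.3 kcal/mol too low, which counts as a hit.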